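The forecaster could see the two drawn structures, the list of bonds that change, and the kind of calculation that was asked for. No energy, no length and no bond order lay before it. The starting material is `[CH:8]#[C:5][C@@H:1]1[NH:4][C@@H]1C`, a three-membered ring of two carbons and a nitrogen. One ring carbon carries a methyl group. The other, C1, carries the hydrogen H1 and an ethynyl group that begins at C5 and ends at C8. The product is drawn as `[CH+:8]=[C:5]=[C-:1][C@@H](C)[NH2:4]`, an open chain with a formal negative charge on C1 and a formal positive charge on C8. To get there, C1-H1 breaks, N4-H1 forms and the ring bond N4-C1 breaks. The three reacting atoms C1, N4 and H1 make up a ring of three at the transition state.

The forecaster pictured the product as a carbon left holding an electron pair, spread by the neighbouring triple bond over the three-carbon unit. It reasoned that such a species would sit high in energy above the ring. It thought that the ethynyl group should ease the step, but that this help would fall short of making it easy. It also judged the ring nitrogen to be a poor taker of H1, so that opening the ring would not pay for the transfer. From this the forecaster inferred that the climb should be steep. The forecaster reasoned that a step so costly should have a transition state looking like the product. It expected C1-H1 to be clearly stretched there, and it expected N4-C1 to be as good as gone.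

Now to what the calculation gives for the geometry. The ring begins with C1-H1 at 1.10 Å at the reactant end of the path and N4-C1 at 1.48 Å. At the saddle point the calculation finds 1.23 Å for N4-H1 and 1.35 Å for C1-H1 and 1.81 Å for N4-C1 at the transition state. The vibration that carries the molecule over the top shows up as a single imaginary frequency of 1493i cm-1. Looking at what moves in it, of the stretching of the three forming and breaking bonds in the imaginary mode, N4-H1 makes up 51%, and of the stretching of the three forming and breaking bonds in the imaginary mode, N4-C1 makes up 0%.

For the electron count in the bonds a convention is needed: the charges are IAO charges and the bond orders are of Wiberg's kind, in the IAO basis, at B3LYP-D3(BJ)/def2-SVP. The calculation gives C1-H1 with a bond order of 0.42 at the transition state and N4-H1 with a bond order of 0.47. For the ring bond it gives N4-C1 with a bond order of 0.69. Across these bonds, on average the three forming and breaking bonds stand at 49% of their change in bond order. The side chain takes part as well, with C1-C5 with a bond order of 1.22 and C5-C8 with a bond order of 2.71. As for the course of the reaction, the path runs in one stage.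

The question of cost comes next, and again a convention goes ahead of it: what follows is electronic energy at M06-2X/def2-TZVP on geometries from B3LYP-D3(BJ)/def2-SVP in the gas phase wherever nothing else is named, with each barrier counted from the minimum at the reactant end of the path. According to the calculation, on this one geometry the barrier in electronic energy above the minimum at the reactant end of the path in the gas phase comes to 61.0 kcal/mol at B3LYP-D3(BJ)/def2-SVP, 62.7 kcal/mol at ωB97M-V/def2-TZVP and 64.6 kcal/mol at M06-2X/def2-TZVP. The open chain itself comes out with a reaction energy of 54.8 kcal/mol in electronic energy between the minima at the two ends of the path at M06-2X/def2-TZVP//B3LYP-D3(BJ)/def2-SVP in the gas phase.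

That leaves the guesses, one at a time. On the height of the climb, the blind forecast of 62.0 kcal/mol for the barrier in electronic energy above the minimum at the reactant end of the path at M06-2X/def2-TZVP//B3LYP-D3(BJ)/def2-SVP in the gas phase came out 2.6 kcal/mol too low. On the bond from carbon to the moving hydrogen, the blind forecast of 1.40 Å for C1-H1 at the transition state came out 0.05 Å too long, which counts as a hit. On the ring bond, the forecast of 2.05 Å for N4-C1 came out 0.24 Å too long. On where the saddle point lies along the way, the blind forecast that the transition state would be late does not hold: the transition state is central.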